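`C=CC[N+:7](=[CH2:3])[O-:4].N#C[C:5]#[C:9]C#N`

Two new bonds have to be made here, C3-C5 and O4-C9. The first joins the methylene carbon C3 of `C=CC[N+:7](=[CH2:3])[O-:4]` to one alkyne carbon of `N#C[C:5]#[C:9]C#N`. The second joins the oxygen O4, which carries the formal negative charge, to the other alkyne carbon. Nothing is broken outright. C3-N7 drops to a single bond, and the triple bond C5-C9 is drawn as a double bond in the product `C=CC[N:7]1[CH2:3][C:5](C#N)=[C:9](C#N)[O:4]1`. N7 starts with a formal positive charge and ends neutral. The allyl group on N7 and the two cyano groups on C5 and C9 are carried through untouched. The product as drawn holds a ring of five atoms: N7, C3, C5, C9 and O4.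

At the saddle point the reacting atoms form a ring of five atoms as well. That saddle point, and the minima on both sides of it, were optimised at B3LYP-D3(BJ)/def2-SVP in the gas phase; each of the other levels is a single point on those geometries.

As somebody who makes such compounds and only reads the computed figures, I have three plain questions. How high is the barrier for bringing these two molecules together? What does each of the other levels make of that barrier? How much energy is set free once both bonds are closed?

A word on conventions comes before any figure: unless something else is named, an energy here is an electronic energy at B3LYP-D3(BJ)/def2-SVP in the gas phase, and a barrier is counted from the separated molecules.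

For the geometry's own level, the calculation finds a 0.7 kcal/mol barrier in electronic energy above the separated molecules at B3LYP-D3(BJ)/def2-SVP in the gas phase. Next in the order of names stands a 7.8 kcal/mol barrier in electronic energy above the separated molecules at B3LYP/6-31G(d)//B3LYP-D3(BJ)/def2-SVP in the gas phase. The third entry is a 3.3 kcal/mol barrier in electronic energy above the separated molecules at M06-2X/6-311+G(d,p)//B3LYP-D3(BJ)/def2-SVP in the gas phase. Then come the two entries that share one functional name, beginning with a 4.8 kcal/mol barrier in electronic energy above the separated molecules at ωB97X-D/6-311+G(d,p)//B3LYP-D3(BJ)/def2-SVP in the gas phase. Its companion is a 2.2 kcal/mol barrier in electronic energy above the separated molecules at ωB97X-D/def2-SVP//B3LYP-D3(BJ)/def2-SVP in the gas phase.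

Now the energy of the whole step. The ring closure has a reaction energy in electronic energy between the separate, relaxed molecules of the two sides at B3LYP-D3(BJ)/def2-SVP in the gas phase that comes to -49.4 kcal/mol. The second level yields a reaction energy in electronic energy between the separate, relaxed molecules of the two sides at B3LYP/6-31G(d)//B3LYP-D3(BJ)/def2-SVP in the gas phase that comes to -45.4 kcal/mol. The third yields a reaction energy in electronic energy between the separate, relaxed molecules of the two sides at M06-2X/6-311+G(d,p)//B3LYP-D3(BJ)/def2-SVP in the gas phase that comes to -52.8 kcal/mol. For the fourth, the computed figure is a reaction energy in electronic energy between the separate, relaxed molecules of the two sides at ωB97X-D/6-311+G(d,p)//B3LYP-D3(BJ)/def2-SVP in the gas phase that comes to -52.2 kcal/mol. The fifth has a reaction energy in electronic energy between the separate, relaxed molecules of the two sides at ωB97X-D/def2-SVP//B3LYP-D3(BJ)/def2-SVP in the gas phase that comes to -57.2 kcal/mol.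

What remains is the distance of each barrier from that of the geometry's own level, in the same order. Going from B3LYP-D3(BJ)/def2-SVP to B3LYP/6-31G(d)//B3LYP-D3(BJ)/def2-SVP, in electronic energy in the gas phase, raises the barrier, counted from the separated molecules, by 7.1 kcal/mol. Going from B3LYP-D3(BJ)/def2-SVP to M06-2X/6-311+G(d,p)//B3LYP-D3(BJ)/def2-SVP, in electronic energy in the gas phase, raises the barrier, counted from the separated molecules, by 2.6 kcal/mol. Going from B3LYP-D3(BJ)/def2-SVP to ωB97X-D/6-311+G(d,p)//B3LYP-D3(BJ)/def2-SVP, in electronic energy in the gas phase, raises the barrier, counted from the separated molecules, by 4.1 kcal/mol. Going from B3LYP-D3(BJ)/def2-SVP to ωB97X-D/def2-SVP//B3LYP-D3(BJ)/def2-SVP, in electronic energy in the gas phase, raises the barrier, counted from the separated molecules, by 1.4 kcal/mol.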